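First the drawing: `FC(F)=C1CC(=C[C@@H]1N)[C@]([O-:8])(OCC(F)(F)F)[NH2+:1]CCC.[nH:10]1cccc[c:9]1=[O:5]>>C(O[C@@](C1CC(=C(F)F)[C@H](C=1)N)([NH:1]CCC)[OH:8])C(F)(F)F.[OH:5][c:9]1cccc[n:10]1`.

I read the substrate. N1 is a positively charged nitrogen with a propyl chain and two hydrogens, one of them H1. N1 sits on a tetrahedral carbon. That carbon also bears O8, which has a formal negative charge. It bears a trifluoroethoxy group and a five-membered carbon ring too. The ring carries an amino group and a difluoromethylene group. So the plus and the minus sit on atoms joined to one carbon.

Now the pyridone. It is a six-membered ring. N10 bears H10. C9 stands next to N10 and bears O5 as a carbonyl oxygen.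

Which bonds must change? Four bonds form or break as drawn. O8-H10 forms. H1-O5 forms. N1-H1 breaks. N10-H10 breaks. So H10 moves from N10 to O8, and H1 moves from N1 to O5. The products carry no formal charges.

The change drawn is a proton relay through 2-pyridone which converts a zwitterionic tetrahedral adduct into the neutral one.

What would one expect from these structures alone? The forecaster reasoned that separated charges on neighbouring atoms would be very costly. The forecaster judged O8 a very strong base despite the trifluoroethoxy group. It expected the neutralised charge to keep the barrier small. N10-H10 should be only moderately stretched at the transition state. H1 should remain mostly on N1 there. The H1-O5 contact should be tightened but should stay far from a covalent length.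

I want the scale of these bonds. For the two breaking bonds I take N1-H1 at 1.05 Å at the reactant end of the path and N10-H10 at 1.05 Å at the path's reactant end. For the two forming bonds I take O8-H10 at 0.99 Å at the path's end and H1-O5 at 1.00 Å in the path's last minimum.

Now the saddle point itself. The optimised structure has O8-H10 at 1.15 Å and H1-O5 at 1.39 Å and N1-H1 at 1.14 Å and N10-H10 at 1.35 Å in the transition state.

On the ring nitrogen's side, the forecast of 1.25 Å for N10-H10 lay 0.10 Å too short.

The guess of 1.55 Å for H1-O5 ended up 0.16 Å too long.

Next I turn to bond orders. The bond orders are Wiberg values, by GFN2-xTB. The forming pair shows O8-H10 with a bond order of 0.50 at the saddle and H1-O5 with a bond order of 0.26. The breaking pair shows N1-H1 with a bond order of 0.62 and N10-H10 with a bond order of 0.36. I check the carbonyl bond too and find O5-C9 with a bond order of 1.36.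

Now the height. The scale is gas-phase electronic energy, from the minimum on the reactant side, unless noted; at the reactant end the molecules form a single complex. A neural network potential named OrbMol v2 provided structures and energies. The climb comes out as a barrier of 4.9 kcal/mol. The path was traced from a single starting conformer.

The blind guess of 2.5 kcal/mol for the barrier proved 2.4 kcal/mol too low.

Where does the step finish? The computation gives a reaction energy of -2.9 kcal/mol from the first minimum to the last, with the products together as one complex. The potential was fitted to ωB97M-V in def2-TZVPD. To match DFT on similar steps, the energy of the saddle point was lowered by three tenths of a kcal/mol.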